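The bonds to be made and broken can be read off `C[C:2](=O)[O:6]/[CH:3]=[CH:5]\[CH:7]=[N:4]\C(F)(F)F>>C[C:2](=O)[N:4](C(F)(F)F)/[CH:7]=[CH:5]\[CH:3]=[O:6]`: N4-C2 forms and O6-C2 breaks.

The step drawn here, read from left to right, is a 1,5-shift of an acyl group from oxygen to nitrogen.

What is the reactant? `C[C:2](=O)[O:6]/[CH:3]=[CH:5]\[CH:7]=[N:4]\C(F)(F)F` is an open chain with an ester at one end and an imine at the other. C2 is the carbonyl carbon of the acetyl group, bonded to a methyl group, a doubly bonded oxygen and O6. O6 stands on C3. C3, C5 and C7, the three chain carbons between O6 and N4, each carry one hydrogen. N4, the imine nitrogen, is doubly bonded to C7 and carries a trifluoromethyl group.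

What is the product? `C[C:2](=O)[N:4](/[CH:7]=[CH:5]\[CH:3]=[O:6])C(F)(F)F` is a chain with an amide at one end and an aldehyde at the other. N4 bears three carbons: C2, C7 and the carbon of the trifluoromethyl group. O6 is the aldehyde oxygen on C3.

Which bonds of the chain change as drawn? C3-O6 rises to a double bond. C5-C3 drops to a single bond. C7-C5 rises to a double bond. N4-C7 drops to a single bond.

All barriers rest on electronic energies from B3LYP-D3(BJ)/def2-SVP; as its zero a barrier has the reactant at its lowest located minimum; nothing was optimised in a solvent model: the gas-phase geometries are kept, and the energy in such a model is computed on them as they are. This step's barrier stands at 15.9 kcal/mol in the gas phase and at 16.5 kcal/mol in a conductor-like polarizable continuum model of toluene, a shift of +0.6 kcal/mol with the change of medium. Across the 155 steps counted in this class, a median shift of -0.9 kcal/mol is found, and a span of -1.5 kcal/mol to -0.2 kcal/mol for eight of ten; this step, itself counted, lies above that span. Turning to a further step of this class, the barrier in the gas phase less 0.9 kcal/mol serves as the estimate of the one in the conductor-like model of toluene, plus or minus 0.7 kcal/mol, the span's greatest distance from the median; no error of a continuum model is in that margin, only the spread of the shift; more than half of the median shift is margin here (0.7 kcal/mol of 0.9 kcal/mol): the direction carries to a further step, the size much less so. Carried out on this step, the rule gives 15.9 kcal/mol less 0.9 kcal/mol, that is 15.0 kcal/mol; in the conductor-like model of toluene the calculation finds 16.5 kcal/mol, so that 1.5 kcal/mol lies between the two, outside the margin; had nothing been taken off, only 0.6 kcal/mol would lie between the two: this step is served better without the rule.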